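Look first at what the forecaster could see and what it could not. It had the structures, the bonds that change, the level of theory and the medium; it had no number from the calculation, neither an energy nor a length. The step as drawn is this: `CC(=O)OC[C@@H]1C(C)(C)[C@@H:9]2[N:2]=[N:4][C@H:8]1[CH:1]=[N:3]2>>CC(=O)OC[C@@H]1C(C)(C)[CH:9]=[N:3][CH:1]=[CH:8]1.[N:4]#[N:2]`. As drawn, from left to right, this step is a retro-Diels-Alder loss of dinitrogen from the bicyclic adduct of an azine and an alkene.

What can you read off the drawing? C8 and C9 are the two bridgeheads, and three bridges of two atoms each join them. One bridge is N4 and N2, joined by a double bond; N4 is bonded to C8 and N2 is bonded to C9. The second bridge is C1 and N3, also doubly bonded to each other, with C1 on C8 and N3 on C9. The third bridge is made of the ring carbon with the ester side chain, next to C8, and the carbon with two methyl groups, next to C9. C8-N4 breaks and N2-C9 breaks, which releases N4 and N2 as dinitrogen. In the drawn products N4-N2 rises to a triple bond, C8-C1 rises to a double bond, C9-N3 rises to a double bond and N3-C1 drops to a single bond. What remains is a six-membered ring holding C9, N3, C1, C8 and the two carbons of the third bridge.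

What would you say from that alone? The forecaster reasoned that dinitrogen would be an exceptionally stable fragment to lose, and that the ring left behind would hold a conjugated azadiene. The forecaster judged that the carbon with the two methyl groups would bar that ring from any further stabilization, so the barrier should stay clear of the low end. The forecaster concluded that the developing conjugation should lower the barrier somewhat.

What about the two breaking bonds? The forecaster reasoned that they would not be equivalent. Stretching C8-N4 should open an allylic-type system over C8, C1 and N3. Stretching N2-C9 should open an azaallyl-type system. The forecaster judged the stabilization at C8 to be slightly better, so it expected C8-N4 to be the longer of the two at the transition state and N2-C9 to be somewhat shorter.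

And the look of the transition state? The forecaster argued that a strongly exothermic step with a barrier of that kind should place it between reactant and product. It concluded that both bonds would be only partly stretched there and that the transition state would be central.

Now the calculation. The level is ωB97X-D/def2-SVP//B3LYP-D3(BJ)/def2-SVP in the gas phase and the energies are given in electronic energy, unless something else is named; a barrier is counted from the minimum at the reactant end of the path. Compare the two ends of the path: the step has a reaction energy in electronic energy between the minima at the two ends of the path at ωB97X-D/def2-SVP//B3LYP-D3(BJ)/def2-SVP in the gas phase that comes to -30.6 kcal/mol. How high is the climb on the way? The calculation gives a 13.4 kcal/mol barrier in electronic energy above the minimum at the reactant end of the path at ωB97X-D/def2-SVP//B3LYP-D3(BJ)/def2-SVP in the gas phase. The blind forecast of 29.0 kcal/mol for the barrier in electronic energy above the minimum at the reactant end of the path at ωB97X-D/def2-SVP//B3LYP-D3(BJ)/def2-SVP in the gas phase came out 15.6 kcal/mol too high.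

What sort of point is the top? The optimised structure there has a single imaginary frequency of 506i cm-1, and the path runs in one stage. C8-N4 makes up 57% of the stretching of the two breaking bonds in the imaginary mode, and N2-C9 makes up 43% of the stretching of the two breaking bonds in the imaginary mode.

Now the distances. Take the bond on C8: the calculation has C8-N4 measuring 1.51 Å at the reactant end of the path and C8-N4 measuring 1.87 Å at the transition state. The forecast of 2.15 Å for C8-N4 came out 0.28 Å too long. On the C9 side the optimised structures give N2-C9 measuring 1.50 Å at the reactant end of the path and N2-C9 measuring 1.80 Å at the transition state. The forecast of 2.05 Å for N2-C9 came out 0.25 Å too long.

How far have the bonds come by then? The bond orders are of Wiberg's kind, in the IAO basis and the charges are IAO charges, at B3LYP-D3(BJ)/def2-SVP. At the saddle point you find a bond order of 0.55 for C8-N4 at the transition state and a bond order of 0.59 for N2-C9, and beside them stands a synchronicity of 0.94 at the transition state. The same structure has a bond order of 2.34 for N4-N2 at the transition state, a bond order of 1.26 for C8-C1 and a bond order of 1.28 for C9-N3. For the bond between the second bridge's atoms it has a bond order of 1.57 for N3-C1.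

What of the charges on the departing nitrogens? The calculation has a charge of -0.11 e on N4 at the reactant end of the path and a charge of -0.07 e on N4 at the transition state. Its partner shows a charge of -0.11 e on N2 at the reactant end of the path and a charge of -0.07 e on N2 at the transition state.

That brings you to progress along the path. C8-N4 has made 42% of its change in bond order, and N2-C9 has made 37% of its change in bond order. The two breaking bonds have made 40% of their change in bond order on average, and C8-N4 and N2-C9 are about equally far along at the transition state. The blind forecast that the transition state would be central does not hold: the transition state is early.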